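`C[N:2]1[C:5](=[O:9])[C:3](=O)[CH:8]=[C:1]1c1ccccc1Cl`

N2 carries a methyl group and C1 carries a chlorophenyl group. C5 bears the carbonyl oxygen O9 and stands between N2 and C3. C3 bears a second carbonyl oxygen, and C8 holds one hydrogen between C3 and C1. These five atoms form the ring. The reaction as drawn is `C[N:2]1[C:5](=[O:9])[C:3](=O)[CH:8]=[C:1]1c1ccccc1Cl>>C/[N:2]=[C:1](\c1ccccc1Cl)[CH:8]=[C:3]=O.[C-:5]#[O+:9]`.

As drawn, from left to right, this step is a loss of carbon monoxide from a pyrrole-2,3-dione to an imidoylketene.

Which bonds change? N2-C5 breaks and C5-C3 breaks, so C5 leaves with O9. N2-C1 rises to a double bond, C3-C8 rises to a double bond, C5-O9 rises to a triple bond, and C8-C1 drops to a single bond.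

How hard should this be from the structures alone? The forecaster reasoned that C5-C3 would be a weak bond between two carbonyl carbons. It reasoned that both bonds to C5 would have to lengthen before the new pi bonds could form. The forecaster expected a single concerted climb. On the energy of the products, the forecaster argued that the two lost sigma bonds would be weighed against the carbon monoxide triple bond and the extended conjugation of the open chain. The forecaster expected that balance to leave the step uphill.

How high is the climb? Unless something else is named, an energy here is an electronic energy at ωB97M-V/def2-TZVP on geometries from B3LYP-D3(BJ)/def2-SVP in the gas phase, and a barrier is counted from the reactant at its lowest located minimum. The calculation finds a barrier in electronic energy above the reactant at its lowest located minimum at ωB97M-V/def2-TZVP//B3LYP-D3(BJ)/def2-SVP in the gas phase that comes to 43.3 kcal/mol. The blind forecast of 34.0 kcal/mol for the barrier in electronic energy above the reactant at its lowest located minimum at ωB97M-V/def2-TZVP//B3LYP-D3(BJ)/def2-SVP in the gas phase lies 9.3 kcal/mol under the calculated value.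

What happens to that figure in other kinds of energy? Next stands a barrier in electronic energy with zero-point energy above the reactant at its lowest located minimum at ωB97M-V/def2-TZVP//B3LYP-D3(BJ)/def2-SVP in the gas phase that comes to 39.7 kcal/mol. Enthalpy comes in as a barrier in enthalpy above the reactant at its lowest located minimum at ωB97M-V/def2-TZVP//B3LYP-D3(BJ)/def2-SVP in the gas phase that comes to 40.5 kcal/mol. For free energy, the calculation has a barrier in free energy (harmonic, 1 atm) above the reactant at its lowest located minimum at ωB97M-V/def2-TZVP//B3LYP-D3(BJ)/def2-SVP in the gas phase that comes to 38.1 kcal/mol. With the low modes treated after Grimme, the entry is a barrier in free energy (low modes after Grimme, 1 atm) above the reactant at its lowest located minimum at ωB97M-V/def2-TZVP//B3LYP-D3(BJ)/def2-SVP in the gas phase that comes to 38.6 kcal/mol.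

The standard state of a free energy fixes the reference to which each species is referred, and for a dissolved species that reference is a set concentration. The molar standard state brings a barrier in free energy (harmonic, 1 M) above the reactant at its lowest located minimum at ωB97M-V/def2-TZVP//B3LYP-D3(BJ)/def2-SVP in the gas phase that comes to 38.1 kcal/mol and a barrier in free energy (low modes after Grimme, 1 M) above the reactant at its lowest located minimum at ωB97M-V/def2-TZVP//B3LYP-D3(BJ)/def2-SVP in the gas phase that comes to 38.6 kcal/mol.

What do other levels say on the same geometries? The barrier in electronic energy above the reactant at its lowest located minimum in the gas phase, always with the saddle point and the minima on both sides as optimised at B3LYP-D3(BJ)/def2-SVP, comes to 44.8 kcal/mol at B3LYP-D3(BJ)/def2-SVP, 52.5 kcal/mol at PBE0-D3(BJ)/def2-SVP, 46.4 kcal/mol at ωB97X-D/6-311+G(d,p), 46.2 kcal/mol at ωB97X-D/def2-TZVP and 43.3 kcal/mol at ωB97M-V/def2-TZVP. Against the geometry's own level, going from B3LYP-D3(BJ)/def2-SVP to PBE0-D3(BJ)/def2-SVP//B3LYP-D3(BJ)/def2-SVP, in electronic energy in the gas phase, raises the barrier, counted from the reactant at its lowest located minimum, by 7.7 kcal/mol. Beside that, going from B3LYP-D3(BJ)/def2-SVP to ωB97X-D/6-311+G(d,p)//B3LYP-D3(BJ)/def2-SVP, in electronic energy in the gas phase, raises the barrier, counted from the reactant at its lowest located minimum, by 1.6 kcal/mol. Then, going from B3LYP-D3(BJ)/def2-SVP to ωB97X-D/def2-TZVP//B3LYP-D3(BJ)/def2-SVP, in electronic energy in the gas phase, raises the barrier, counted from the reactant at its lowest located minimum, by 1.4 kcal/mol.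

What does a continuum medium do? Here going from the gas phase to a conductor-like polarizable continuum model of acetonitrile at B3LYP-D3(BJ)/def2-SVP, in electronic energy, raises the barrier, counted from the reactant at its lowest located minimum, by 4.8 kcal/mol. Likewise, going from the gas phase to the SMD (solvation model based on density) continuum model of acetonitrile at B3LYP-D3(BJ)/def2-SVP, in electronic energy, raises the barrier, counted from the reactant at its lowest located minimum, by 6.4 kcal/mol. Next, going from the gas phase to a conductor-like polarizable continuum model of toluene at B3LYP-D3(BJ)/def2-SVP, in electronic energy, raises the barrier, counted from the reactant at its lowest located minimum, by 2.6 kcal/mol. Finally, going from the gas phase to the SMD (solvation model based on density) continuum model of toluene at B3LYP-D3(BJ)/def2-SVP, in electronic energy, raises the barrier, counted from the reactant at its lowest located minimum, by 4.4 kcal/mol.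

Where does the step lead? The path closes with a reaction energy of 37.2 kcal/mol in electronic energy between the minima at the two ends of the path at B3LYP-D3(BJ)/def2-SVP in the gas phase. The step carries a reaction energy of 28.4 kcal/mol in electronic energy between the minima at the two ends of the path at ωB97M-V/def2-TZVP//B3LYP-D3(BJ)/def2-SVP in the gas phase. The calculation reports a reaction energy of 30.0 kcal/mol in electronic energy between the separate, relaxed molecules of the two sides at ωB97M-V/def2-TZVP//B3LYP-D3(BJ)/def2-SVP in the gas phase. The blind forecast of 8.0 kcal/mol for the reaction energy in electronic energy between the separate, relaxed molecules of the two sides at ωB97M-V/def2-TZVP//B3LYP-D3(BJ)/def2-SVP in the gas phase lies 22.0 kcal/mol under the calculated value.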